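`N#CC[C@@:3]1([Br:6])[N:5]=[N:8]1`

Note to self, one step. C3 carries Br6 and a cyanomethyl group, and it is bonded to N5 and N8; those two nitrogens carry nothing else. The step as drawn: `N#CC[C@@:3]1([Br:6])[N:5]=[N:8]1>>N#CC[C:3][Br:6].[N:5]#[N:8]`. As drawn, from left to right, this step is a loss of dinitrogen from a diazirine to a carbene.

On the left stands one molecule, `N#CC[C:3]1([Br:6])[N:5]=[N:8]1`: a three-membered ring of C3, N5 and N8, with N5-N8 drawn as a double bond. On the right stand two molecules: the carbene `N#CC[C:3][Br:6]`, with C3 as its carbene carbon, and dinitrogen, `[N:5]#[N:8]`. C3-N5 breaks and C3-N8 breaks, so the ring is gone and both nitrogens end up in a molecule of their own. N5-N8 is drawn as a triple bond on the right. No bond on the right joins two atoms that were apart on the left; the one addition in the drawing is the extra bond between N5 and N8.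

The class is one in which one molecule becomes two; everything here is at B3LYP-D3(BJ)/def2-SVP in the gas phase, the geometries and harmonic frequencies too; the two reaction energies told here are taken between the separate, relaxed molecules of the two sides, as the product side's energy less the reactant side's; 298.15 K, every species an ideal gas at 1 atm. This step's reaction energy is 13.7 kcal/mol in electronic energy and -0.6 kcal/mol in free energy: a correction of -14.3 kcal/mol. One molecule ends as two, so vibration has turned into free motion: the entropy term alone comes to -11.5 kcal/mol; the rest of the correction, -2.8 kcal/mol, is zero-point energy and thermal enthalpy. Over 8,144 computed steps of every class in which one molecule becomes two (up to 24 non-hydrogen atoms), the corrections have their median at -15.1 kcal/mol; -17.1 kcal/mol to -13.3 kcal/mol holds four in five; so a step of no known class is estimated by its electronic reaction energy less 15.1 kcal/mol, with 2.0 kcal/mol as the margin. That margin comes from the steps counted, most of which lose a small molecule, and does not hold for every class: many steps that split a molecule take off about 18 kcal/mol. Among 107 counted steps of this class the median correction is -14.3 kcal/mol; -14.8 kcal/mol to -12.9 kcal/mol holds four in five; this step's own correction lies inside that range. The reaction energy in free energy of a further step of this class is estimated by its electronic reaction energy less 14.3 kcal/mol, the margin being 1.4 kcal/mol, that range's farthest reach from its median; both margins are on the correction between the two kinds of energy, neither on the level's own error. Worked on this step, the rule by the count of molecules gives -1.4 kcal/mol; computed: -0.6 kcal/mol; 0.8 kcal/mol apart, inside the count's margin of 2.0 kcal/mol. The class's rule on this step: 13.7 kcal/mol less 14.3 kcal/mol gives -0.6 kcal/mol, which is the computed value to the tenth; the nearer estimate is the class's.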